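`C/[N+:6]([CH2-:7])=[CH:9]/C.FC(F)(F)[CH:2]=[CH2:8]`

Both reactions start from the same dipole, `C/[N+:6]([CH2-:7])=[CH:9]/C`, in which N6 carries the methylene end C7 and stands double-bonded to C9. Both also run the same way across an alkene with the carbons C2 and C8. Two bonds form, C9-C2 and C7-C8, and a ring of five atoms closes through N6. C9-N6 drops to a single bond, and C2-C8 drops to a single bond. The trifluoromethyl member, as drawn, is `C/[N+:6]([CH2-:7])=[CH:9]/C.FC(F)(F)[CH:2]=[CH2:8]>>C[N:6]1[CH2:7][CH2:8][C@H:2](C(F)(F)F)[C@@H:9]1C`.

What is changed is the group on C2. The trifluoromethyl member uses `FC(F)(F)[CH:2]=[CH2:8]`, and the acetoxy member uses `CC(=O)O[CH:2]=[CH2:8]`. The group therefore sits directly on an atom that gains a bond, while C8 carries only hydrogens. What does this one exchange do to the barrier, and what does it do to each new bond?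

The barrier comes first, and in what follows, unless something else is named, barriers are counted from the separated molecules and given in electronic energy, in the gas phase, at ωB97M-V/def2-TZVP//B3LYP-D3(BJ)/def2-SVP. In the calculation, from the trifluoromethyl member to the acetoxy member the barrier in electronic energy above the separated molecules at ωB97M-V/def2-TZVP//B3LYP-D3(BJ)/def2-SVP in the gas phase goes up by 3.6 kcal/mol, from -3.5 kcal/mol to 0.1 kcal/mol.

How do the transition states look? The varied group stands on C2, and the bond to ask about now is C9-C2. C9-C2 at the transition state of the trifluoromethyl member, 2.63 Å, is longer than that bond at the transition state of the acetoxy member, 2.49 Å.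

The other new bond joins C7 to the unsubstituted carbon C8. How long is it at the two saddle points? C7-C8 at the transition state of the trifluoromethyl member, 2.47 Å, is longer than that bond at the transition state of the acetoxy member, 2.41 Å.

And how do the two distances compare inside each member? C7-C8 at the transition state of the trifluoromethyl member, 2.47 Å, is shorter than C9-C2, 2.63 Å. Likewise, C7-C8 at the transition state of the acetoxy member, 2.41 Å, is shorter than C9-C2, 2.49 Å.

Distance is one measure, and bond order is another. For this second measure, the bond orders are of Wiberg's kind, in the IAO basis, at B3LYP-D3(BJ)/def2-SVP. How much of its change has each new bond made? The share of its change in bond order that C9-C2 has made at the transition state of the acetoxy member, 24%, is larger than that at the transition state of the trifluoromethyl member, 14%. For the second new bond, the share of its change in bond order that C7-C8 has made at the transition state of the acetoxy member, 27%, is larger than that at the transition state of the trifluoromethyl member, 20%. Within the acetoxy member, C7-C8 and C9-C2 are about equally far along at the transition state of the acetoxy member. Over the whole path, the transition state is early in both members.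

Where does the step end, once the ring has closed? In the calculation, the reaction energy in electronic energy between the separate, relaxed molecules of the two sides at ωB97M-V/def2-TZVP//B3LYP-D3(BJ)/def2-SVP in the gas phase for the trifluoromethyl member, -73.0 kcal/mol, and that for the acetoxy member, -73.1 kcal/mol, are about the same.

Does the C9-C2 distance at the transition state go along with the barrier?

In this pair the lower barrier in electronic energy above the separated molecules at ωB97M-V/def2-TZVP//B3LYP-D3(BJ)/def2-SVP in the gas phase goes with the longer C9-C2 distance at the transition state.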